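Which bonds change in the step `FC(F)(F)[C:7]1=[C:2](C(F)(F)F)[C@@H:4]2O[C@H:9]1[CH:8]=[CH:3]2>>FC(F)(F)[C:7]#[C:2]C(F)(F)F.o1[cH:4][cH:3][cH:8][cH:9]1`, and what does the calculation give for its two sides? C4-C2 and C9-C7 have to break; C7-C2 rises to a triple bond, C4-C3 and C8-C9 rise to double bonds, and C3-C8 drops to a single bond. The step drawn here, read from left to right, is a retro-Diels-Alder loss of an alkyne from a 7-oxanorbornadiene to a furan. The one reactant, `FC(F)(F)[C:7]1=[C:2](C(F)(F)F)[C@H:4]2[CH:3]=[CH:8][C@@H:9]1O2`, is a bicycle whose six-membered carbon ring is spanned by a single oxygen bridge. C4 and C9 are the two bridgehead carbons, and the bridge runs between them; each of them carries one hydrogen. C2 and C7 are the neighbouring alkene carbons of the ring, and each of them carries a trifluoromethyl group. That pair and its two trifluoromethyl groups are attached to the rest of the bicycle through the two breaking bonds alone. Both sides are neutral, with no formal charge on any atom. One product, `FC(F)(F)[C:7]#[C:2]C(F)(F)F`, is a four-carbon alkyne with a trifluoromethyl group at each end of the triple bond, which joins C7 to C2. The other product, `[cH:8]1[cH:3][cH:4]o[cH:9]1`, is the furan, a five-membered ring of four carbons and one oxygen. The former bridgeheads C4 and C9 are its two carbons next to the oxygen.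

Each reaction energy is the difference between the separate, relaxed molecules of the two sides: what the product side has, less what the reactant side has; the class is one in which one molecule becomes two; a single level serves throughout, B3LYP-D3(BJ)/def2-SVP in the gas phase, for geometries and harmonic frequencies too. A correction of -3.0 kcal/mol leads from this step's reaction energy of 23.4 kcal/mol in electronic energy to 20.4 kcal/mol with zero-point energy. The correction is a change in zero-point energy, the energy that every vibration keeps even at absolute zero: where one molecule splits, some of its vibrations turn into translation and rotation of the two parts, which takes from the product side's zero-point energy. Whatever the class, over 8,144 computed steps in which one molecule becomes two, the largest with 24 non-hydrogen atoms, -3.8 kcal/mol is the median correction, and from -5.0 kcal/mol to -2.4 kcal/mol lie four in five; so a step of no known class is estimated by its electronic reaction energy less 3.8 kcal/mol, with 1.4 kcal/mol as the margin. -3.8 kcal/mol is the median correction of 242 counted steps of this one class; four in five of them lie from -4.4 kcal/mol to -3.0 kcal/mol; this step lies at the upper end of that range. On a further step of the class the estimate of the reaction energy with zero-point energy is its electronic reaction energy less 3.8 kcal/mol, give or take 0.8 kcal/mol, that range's farthest reach from its median; such a margin covers the correction alone and says nothing of how accurate either reaction energy is. On this step the coarser rule gives 19.6 kcal/mol against 20.4 kcal/mol computed: 0.8 kcal/mol apart, inside the coarser rule's margin of 1.4 kcal/mol. By the class's median, 23.4 kcal/mol less 3.8 kcal/mol, the estimate for this step is 19.6 kcal/mol: a gap of 0.8 kcal/mol to the computed 20.4 kcal/mol, inside the class's margin of 0.8 kcal/mol; of the two rules neither lands nearer.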